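The bonds to make and break, by atom label, all come from this scheme: `C/[N+:8]([CH2-:6])=[CH:4]\C#N.FC(F)(F)[CH:1]=[CH2:3]>>C[N:8]1[CH2:6][CH2:3][C@H:1](C(F)(F)F)[C@@H:4]1C#N`. As drawn, from left to right, this step is a 1,3-dipolar cycloaddition of an azomethine ylide to an alkene.

Two bonds form: C4-C1 and C6-C3. No bond breaks outright as drawn. The C1-C3 double bond drops to a single bond. Every atom of both molecules ends up in the product, and neither partner loses anything.

Notes on the ylide: its three-atom unit runs C6, N8, C4. C6 is a methylene end with a formal minus charge. N8 has a formal plus charge, carries a methyl group and is double-bonded to C4. C4 bears one hydrogen and the cyano group. So the two carbon ends of the unit are different: C6 has two hydrogens, C4 has a hydrogen and the cyano group.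

The other molecule is trifluoropropene, a terminal alkene. C3 is its methylene end, with two hydrogens. C1 bears one hydrogen and the trifluoromethyl group.

As drawn, the pairing links the cyano-bearing carbon C4 to the trifluoromethyl-bearing carbon C1, and joins the two methylene ends, C6 and C3. The transition state has the endo shape.

New in the product is a saturated ring of five atoms, with N8 now a neutral amine nitrogen that keeps its methyl group. The drawn carbon-nitrogen double bond is gone, and the formal charges with it. The cyano group and the trifluoromethyl group stand on neighbouring ring carbons, each a stereocentre drawn with a defined configuration.

On geometries from B3LYP-D3(BJ)/def2-SVP throughout: electronic energies in the gas phase, with barriers from the complex of the two partners. The two molecules first bind to a complex that lies 6.9 kcal/mol below them at B3LYP-D3(BJ)/def2-SVP; the saddle point lies above that complex and 4.4 kcal/mol below the separated molecules: hence the barriers here count from the complex. Keep basis-set superposition in mind: with a double-zeta basis, partners that sit close use each other's basis functions, so the complex and the saddle point both come out a few kcal/mol too low relative to the separated molecules. At B3LYP-D3(BJ)/def2-SVP this step's barrier is 2.5 kcal/mol, at ωB97M-V/def2-TZVP 4.4 kcal/mol: a move by +1.9 kcal/mol. That move has a median of +1.5 kcal/mol in its class (308 steps computed alike) and runs from +0.4 kcal/mol to +2.5 kcal/mol in eight of ten: this step lies inside that span. A next step of this class computed alike: its barrier at B3LYP-D3(BJ)/def2-SVP plus the class's median, give or take 1.1 kcal/mol, is what to expect at ωB97M-V/def2-TZVP: it held in eight of ten or more of these steps. This step's own sum, 4.0 kcal/mol, misses its barrier at ωB97M-V/def2-TZVP by 0.4 kcal/mol: within the allowance; without the median added the miss is 1.9 kcal/mol; this step is one of the 308 steps counted.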